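Notes to self on one saddle point. Look at the groups on the reacting atoms in `C[N:5]1C[CH:8]1C.O=[C:3]=[O:6]>>C[N:5]1C[CH:8](C)[O:6][C:3]1=O`. N5 carries a methyl group and sits in a three-membered ring with C8 and a methylene carbon. C8 carries a methyl group and one hydrogen. So the ring bond between N5 and C8 joins a nitrogen with three carbon neighbours to a carbon that bears a methyl group. C3 is the carbon of carbon dioxide, double-bonded to O6 on one side and to the other oxygen on the other.

Now read across to the product. N5-C3 forms, C8-O6 forms, C8-N5 breaks, and C3-O6 drops to a single bond. The three-membered ring opens and carbon dioxide is built in, giving a five-membered ring of N5, C3, O6, C8 and the methylene carbon. The other oxygen stays on C3 as a carbonyl oxygen, and the two methyl groups stay on N5 and C8. At the saddle point the reacting atoms form a ring of four atoms: N5, C3, O6 and C8.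

The structures of the saddle point and of the minima on both sides come from an optimisation at B3LYP-D3(BJ)/def2-SVP in gas phase. Every other level here is a single point on those structures. What do I want to keep for later? How high is the barrier of this step at each level? And how far, and which way, does each number sit from the one at the geometry's own level?

In these notes energies are given in electronic energy at B3LYP-D3(BJ)/def2-SVP in the gas phase, unless something else is named, and a barrier is counted from the separated molecules. Start with the geometry's own level, where the calculation gives a barrier of 40.5 kcal/mol in electronic energy above the separated molecules at B3LYP-D3(BJ)/def2-SVP in the gas phase. Taking the single points one functional after another, the first gives a barrier of 45.8 kcal/mol in electronic energy above the separated molecules at B3LYP/def2-SVP//B3LYP-D3(BJ)/def2-SVP in the gas phase. The next single point comes out with a barrier of 50.9 kcal/mol in electronic energy above the separated molecules at M06-2X/def2-TZVP//B3LYP-D3(BJ)/def2-SVP in the gas phase. The last of the three lands on a barrier of 47.9 kcal/mol in electronic energy above the separated molecules at ωB97M-V/def2-TZVP//B3LYP-D3(BJ)/def2-SVP in the gas phase.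

Now the distance of each single point from the geometry's own level, in the same order. Set against B3LYP-D3(BJ)/def2-SVP, B3LYP/def2-SVP//B3LYP-D3(BJ)/def2-SVP raises the barrier, counted from the separated molecules, by 5.3 kcal/mol, both in electronic energy in the gas phase. For the next one, set against B3LYP-D3(BJ)/def2-SVP, M06-2X/def2-TZVP//B3LYP-D3(BJ)/def2-SVP raises the barrier, counted from the separated molecules, by 10.4 kcal/mol, both in electronic energy in the gas phase. And for the last, set against B3LYP-D3(BJ)/def2-SVP, ωB97M-V/def2-TZVP//B3LYP-D3(BJ)/def2-SVP raises the barrier, counted from the separated molecules, by 7.5 kcal/mol, both in electronic energy in the gas phase.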